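What sits on the reacting atoms? The reaction as drawn is `[BH3-:5][NH3+:6].C[C:8](CC(F)(F)F)=[O:7]>>[BH2:5][NH2:6].C[C@H:8](CC(F)(F)F)[OH:7]`. One reactant is a single boron-nitrogen unit: B5 carries three hydrogens, among them H5, and a formal negative charge, while N6 carries three hydrogens, among them H6, and a formal positive charge. The other reactant is a ketone. Its carbonyl carbon C8 bears a methyl group on one side and, on the other, a methylene group that leads on to the trifluoromethyl group. O7 is the carbonyl oxygen, and C8 is its one neighbour.

Which bonds must change? Reading across the two sides, H5 leaves B5 and ends on C8, and H6 leaves N6 and ends on O7. So B5-H5 and H6-N6 break, while H5-C8 and H6-O7 form: two bonds break and two form. C8-O7 drops to a single bond, and O7 carries the former H6 as a hydroxyl group.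

What does each reactant become? The ketone becomes a secondary alcohol, `C[C@@H:8]([OH:7])CC(F)(F)F`. Its C8 bears four different groups, namely the former H5, the hydroxyl group, the methyl group and the methylene group, and the structure is drawn with one configuration at that centre. The methyl, methylene and trifluoromethyl groups stay as drawn. From the boron-nitrogen unit comes `[BH2:5][NH2:6]`, where B5 and N6 keep two hydrogens each and both formal charges are gone. B5-N6 is drawn as a single bond on both sides.

How high is the saddle point of this step?

Energies are electronic, at B3LYP-D3(BJ)/def2-SVP; the barrier is counted from the complex of the two partners; each number in a solvent rests on single points at the gas-phase geometries and is set against the gas phase; 0.5 kcal/mol or less counts as about the same. The calculation gives this step a barrier of 12.0 kcal/mol in the gas phase.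

The conductor-like model raises the barrier by 3.4 kcal/mol in acetonitrile and raises it by 1.9 kcal/mol in toluene. SMD raises the barrier by 5.1 kcal/mol in acetonitrile and raises it by 2.4 kcal/mol in toluene. Between the conductor-like model and SMD the barrier differs most for acetonitrile: by 1.7 kcal/mol, SMD's being the higher.

Charges are IAO charges. As drawn, the named atoms are the hydrogen H6 on N6, the hydrogen H5 on B5, the boron B5, the nitrogen N6, the oxygen O7 and the carbon C8, and at them B5-H5 and H6-N6 break, H5-C8 and H6-O7 form, and C8-O7 drops to a single bond. Signs aside, the named atoms bear 0.15 e less charge at the transition state than at the reactant end of the path. Take 100 steps computed alike whose named atoms bear over 0.10 e less charge, signs aside, at the transition state: acetonitrile in the conductor-like model lowers the barrier in 31 of them, leaves it about the same in 36 and raises it in 33; this step is among the 33 with the higher barrier; in SMD acetonitrile raises this step's barrier.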